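`C[B:7](C)[C@H:8]1[CH:1]=[CH:2][C:4](c2ccc(Cl)cc2)=[CH:6]1`

Look at the drawing with me before any numbers. The molecule holds a ring of five carbons. The dimethylboryl group, two methyl groups on boron, is bonded to C8, and C8 also carries a hydrogen. Who are the neighbours of C8? They are C1 and C6, and each of them is drawn with a double bond: C1 to C2, C6 to C4. The chlorophenyl group stands on C4. Now here is the step: `C[B:7](C)[C@H:8]1[CH:1]=[CH:2][C:4](c2ccc(Cl)cc2)=[CH:6]1>>C[B:7](C)[C@@H:1]1[CH:8]=[CH:6][C:4](c2ccc(Cl)cc2)=[CH:2]1`. Read the two sides against each other. B7-C1 forms and B7-C8 breaks. C8-C6 rises to a double bond, C2-C4 rises to a double bond, C1-C2 drops to a single bond and C4-C6 drops to a single bond. As drawn, from left to right, this step is a [1,5]-sigmatropic shift of a boryl group around a cyclopentadiene ring. The two sides of this step are mirror images of one molecule, which a drawing without stereo marks does not show: the step is degenerate.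

So what do you want to know? How high is the barrier of this step, and when you quote "the barrier", which number do you mean? One saddle point can be quoted as several different numbers, all of them correct. For the figures, energies are given in electronic energy at ωB97M-V/def2-TZVP//B3LYP-D3(BJ)/def2-SVP in the gas phase, unless something else is named, and a barrier is counted from the reactant at its lowest located minimum. Take the bare count as your anchor: the step faces a 4.1 kcal/mol barrier in electronic energy above the reactant at its lowest located minimum at ωB97M-V/def2-TZVP//B3LYP-D3(BJ)/def2-SVP in the gas phase. What happens once vibrations enter? Next comes a 3.9 kcal/mol barrier in electronic energy with zero-point energy above the reactant at its lowest located minimum at ωB97M-V/def2-TZVP//B3LYP-D3(BJ)/def2-SVP in the gas phase. And enthalpy? Here the calculation finds a 3.4 kcal/mol barrier in enthalpy above the reactant at its lowest located minimum at ωB97M-V/def2-TZVP//B3LYP-D3(BJ)/def2-SVP in the gas phase. Free energy is the next kind, and the step shows a 4.9 kcal/mol barrier in free energy (harmonic, 1 atm) above the reactant at its lowest located minimum at ωB97M-V/def2-TZVP//B3LYP-D3(BJ)/def2-SVP in the gas phase. The treatment of low modes after Grimme places the entropy of each vibration between that of a harmonic oscillator and that of a free rotor, the closer to the rotor the softer the vibration, while zero-point energy and enthalpy stay harmonic. Treated that way, the step has a 4.6 kcal/mol barrier in free energy (low modes after Grimme, 1 atm) above the reactant at its lowest located minimum at ωB97M-V/def2-TZVP//B3LYP-D3(BJ)/def2-SVP in the gas phase. What about the standard state? The harmonic treatment carries a 4.9 kcal/mol barrier in free energy (harmonic, 1 M) above the reactant at its lowest located minimum at ωB97M-V/def2-TZVP//B3LYP-D3(BJ)/def2-SVP in the gas phase. The treatment after Grimme carries a 4.6 kcal/mol barrier in free energy (low modes after Grimme, 1 M) above the reactant at its lowest located minimum at ωB97M-V/def2-TZVP//B3LYP-D3(BJ)/def2-SVP in the gas phase.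

Now ask from where you are counting. This step has one molecule on each side, with no pair of partners to separate. Every figure so far starts at the reactant's lowest minimum. The minimum at the reactant end of the path is a starting point of its own. Counted from there, the step has a 3.7 kcal/mol barrier in electronic energy above the minimum at the reactant end of the path at ωB97M-V/def2-TZVP//B3LYP-D3(BJ)/def2-SVP in the gas phase.

Where does the step lead? The path shows a reaction energy of 0.0 kcal/mol in electronic energy between the minima at the two ends of the path at B3LYP-D3(BJ)/def2-SVP in the gas phase. It also shows a reaction energy of 0.0 kcal/mol in electronic energy between the minima at the two ends of the path at ωB97M-V/def2-TZVP//B3LYP-D3(BJ)/def2-SVP in the gas phase.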